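On the board today stand `C/[C:12](=[C:1](/C)[CH2:3]O)[NH2:14]>>[H]/[N:14]=[C:12](C)/[C:1](C)=[CH:3]/O.[H][H]`, the first reaction, and `C[N:10](C)[C:13](=O)C[NH:4][C:2](=O)O>>O=[C:13]1C[NH:4]1.C[N:10](C)[C:2](=O)O`, the second reaction. Read the two drawings with me atom by atom, and keep your eye on the numbered atoms, the ones that take part in what changes.

Start with the first reaction. What goes in? One molecule, `C/[C:12](=[C:1](/C)[CH2:3]O)[NH2:14]`, and you can name its parts straight away. Its spine is three linked carbons, C12, C1 and C3, with a carbon-carbon double bond between C12 and C1. C12 carries a methyl group and an amino group, whose nitrogen is N14 and one of whose two hydrogens is H14. C1, at the other end of the double bond, carries a second methyl group and C3. C3 is a methylene carbon with a hydroxyl group on it, and H3 is one of its two hydrogens. Call the molecule the amino alcohol: the amino group stands on one end of the double bond, the hydroxymethyl group on the other.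

Now the bonds. Two bonds break, C3-H3 and N14-H14, and one bond forms, H14-H3, which pairs the two hydrogens into `[H][H]`, molecular hydrogen. The heavy atoms shift their bonds in the same step: C3-C1 rises to a double bond, C12-C1 drops to a single bond and C12-N14 rises to a double bond. Follow the atoms H14, N14, C12, C1, C3 and H3 and you are back where you began: the reacting atoms form a ring of six atoms at the saddle point.

Two molecules stand at the end of the drawing, the molecular hydrogen and `[H]/[N:14]=[C:12](C)/[C:1](C)=[CH:3]/O`. In that product N14 keeps one hydrogen and is doubly bonded to C12, an imine. C3 keeps its hydroxyl group and one hydrogen and is doubly bonded to C1, an enol. The methyl groups on C12 and C1 stay where they were. Count the double bonds: one in the amino alcohol, two in the product, with the single bond C12-C1 now between them.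

All barriers here stand at ωB97M-V/def2-TZVP on geometries from B3LYP-D3(BJ)/def2-SVP in the gas phase; each barrier is counted from the minimum at the reactant end of the path. A frequency calculation at B3LYP-D3(BJ)/def2-SVP gives the zero-point and thermal terms; the temperature is 298.15 K.

The barrier of the first reaction, kind by kind, in kcal/mol: 81.7 (electronic energy), 75.6 (with zero-point energy), 75.1 (enthalpy), 76.2 (free energy, harmonic, 1 atm), 76.2 (free energy, low modes after Grimme, 1 M).

Turn now to the second reaction. What goes in here? Again one molecule, `C[N:10](C)[C:13](=O)C[NH:4][C:2](=O)O`, and again you can read it off group by group. Two methyl groups sit on N10. N10 is bonded to C13, and C13 carries a doubly bonded oxygen: that end is a dimethylamide group. C13 is joined through a methylene group to N4, which bears one hydrogen. N4 is bonded in turn to C2, and C2 carries a doubly bonded oxygen and a hydroxyl group: that end is a carbamic acid group. Call the molecule the amide. Each of its two carbonyl carbons holds a nitrogen, C13 holding N10 and C2 holding N4.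

Now the bonds again. Two bonds break, N10-C13 and N4-C2, and two bonds form, N10-C2 and N4-C13. N10 leaves C13 and lands on C2, and N4 leaves C2 and lands on C13: the two nitrogens swap carbonyl carbons. Follow N10, C13, N4 and C2 round and you are back at N10: the reacting atoms form a ring of four atoms at the saddle point.

Two molecules stand at the end here as well. One is `O=[C:13]1C[NH:4]1`, a ring of three atoms made of C13, N4 and the methylene carbon, with the doubly bonded oxygen still on C13 and the hydrogen still on N4. The other is `C[N:10](C)[C:2](=O)O`, where C2 keeps its doubly bonded oxygen and its hydroxyl group and now holds N10 with its two methyl groups. Every hydrogen in the drawing stays on the atom that held it.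

From electronic energy to free energy, the second reaction's barrier in kcal/mol reads 81.1 (electronic energy), 78.7 (zero-point energy added), 77.9 (enthalpy), 81.2 (free energy, harmonic, 1 atm), 80.3 (free energy, low modes after Grimme, 1 M).

Moving the standard state from 1 atm to 1 M leaves both free-energy barriers as they are: in each reaction one species goes in and one saddle point comes out. What is left of the last step once the standard state is set aside, 0.0 in the first reaction and -0.9 kcal/mol in the second, is the low modes' treatment after Grimme.

Now read across the two drawings. Each one moves bonds around a closed ring of reacting atoms, six in the amino alcohol and four in the amide. Oxygen stands in neither ring, though each molecule carries it: a hydroxyl group in the amino alcohol, two doubly bonded oxygens and a hydroxyl group in the amide. The amino alcohol's ring holds two hydrogens, three carbons and a nitrogen; the amide's ring holds two carbons and two nitrogens. The amino alcohol keeps its carbon chain whole and moves its double bonds along it. The amide comes apart in two and builds a three-membered ring from one of the fragments. One bond forms in the amino alcohol's drawing and two in the amide's, and two break in each. Side by side on the board, with the amino alcohol on the left and the amide on the right, in the first reaction a hydrogen is among the atoms whose bonds form or break, in the second reaction none is; both start from one molecule and end as more than one; the two are paired because their electronic barriers lie within 5.0 kcal/mol, their heavy atoms within three, they share no molecule and are not of one class.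

The two barriers, within 1.0 kcal/mol of each other in electronic energy, lie 4.1 kcal/mol apart in free energy (low modes after Grimme, 1 M), the second reaction's the higher. Zero-point energy changes the first reaction's barrier less the second's by -3.7, the step to enthalpy by +0.3, the step to free energy by -2.2 and the last step by +0.9 kcal/mol: -4.7 kcal/mol in all, from +0.6 kcal/mol in electronic energy to -4.1 kcal/mol in free energy (low modes after Grimme, 1 M); a plus raises the first reaction's barrier against the second's. Of the four steps zero-point energy moves the gap most; that step leads in 81 of every 100 pairs of this kind (a hydrogen at the changing bonds in one reaction alone; both from one molecule to more than one) drawn as this one is, computed alike, in which one step leads at all; the parts of zero-point energy and of the last step have opposite signs. Adding zero-point energy moves the first reaction's barrier by -6.1 and the second reaction's by -2.4 kcal/mol: the first reaction's step is the lower by 3.7 kcal/mol.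

In the amino alcohol, C3-H3 sits on the carbon that carries the hydroxyl group, right beside the carbon-carbon double bond. Above 2,500 cm-1 the first reaction has eleven modes in the reactant and nine at the saddle point, the second ten and ten; in both the first count equals the number of bonds to hydrogen atoms; the first reaction has two such modes fewer at its saddle point and two bonds to hydrogen that break, C3-H3 and N14-H14; the second reaction has none fewer and none that breaks. Take each reaction's bonds to hydrogen, then everything else in the two molecules, and the modes above 2,500 cm-1 move the first reaction's barrier by -9.5 and the second's by +0.5 kcal/mol: the first reaction's part is the lower by 10.0 kcal/mol; all other modes together move the first's by +3.4 and the second's by -2.9 kcal/mol. Our own pair gives off molecular hydrogen on the amino alcohol's side alone, and the zero-point step is the lower where a hydrogen is among the atoms whose bonds form or break, as in 82 of 100 pairs of this kind; here every pair of the kind is counted, whichever step leads, and only the two zero-point steps are compared. The modes above 2,500 cm-1 are the stretches of the bonds to hydrogen; in the first reaction the two bonds to hydrogen that break have no such stretch at the saddle point, and these stretches' zero-point energy comes off the barrier; of the 10.0 kcal/mol that the modes above 2,500 cm-1 put between the two zero-point steps, all other modes together take back 6.3 kcal/mol.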